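Which bonds change in the reaction `O=[S:1]1(=O)[CH2:9][C:8](c2cc(F)cc(F)c2)=[C:6](C(F)(F)F)[CH2:5]1>>O=[S:1]=O.Fc1cc(F)cc([C:8](=[CH2:9])[C:6](C(F)(F)F)=[CH2:5])c1`, and how high is its barrier?

C9-S1 and C5-S1 have to break, and no bond forms between atoms that were apart. Three carbon-carbon bonds also change order in the same step: C9-C8 rises to a double bond, C6-C5 rises to a double bond, and C8-C6 drops to a single bond.

The starting sulfone, `O=[S:1]1(=O)[CH2:9][C:8](c2cc(F)cc(F)c2)=[C:6](C(F)(F)F)[CH2:5]1`, is a ring of five atoms: S1, C9, C8, C6 and C5 in that order, with C5 bonded back to S1. Sulfur carries two oxygens and is bonded to the two methylene carbons C9 and C5. The ring double bond lies between C8 and C6. C8 bears a phenyl ring with fluorine at both meta positions, and C6 bears a trifluoromethyl group. The two methylene ends therefore differ as drawn: C9 stands next to the carbon with the phenyl ring, C5 next to the carbon with the trifluoromethyl group.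

Taking sulfur out of the ring leaves the chain of C9, C8, C6 and C5 intact. Each end of that chain has given up its bond to sulfur, and the double bond in the middle of the chain gives way to one double bond at each end. One molecule becomes two: `O=S=O`, which is sulfur dioxide and holds both oxygens of the sulfone, and the diene `[CH2:9]=[C:8]([C:6](=[CH2:5])C(F)(F)F)c1cc(F)cc(F)c1`. No hydrogen moves: C9 and C5 keep both of theirs and end as the terminal methylene groups of the diene. The phenyl ring and the trifluoromethyl group stay on C8 and C6, and no bond inside either group changes. In the diene, C8 and C6 are the two inner carbons, each bearing its substituent, and a single bond joins them.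

Each number in a solvent rests on single points at the gas-phase geometries, in electronic energy at B3LYP-D3(BJ)/def2-SVP, and is set against the gas phase; the barrier is counted from the minimum at the reactant end of the path; up to 0.5 kcal/mol counts as about the same. The calculation finds a barrier of 19.7 kcal/mol in the gas phase. In the conductor-like model acetonitrile raises the barrier by 1.8 kcal/mol and toluene raises it by 1.1 kcal/mol. In SMD acetonitrile raises the barrier by 2.2 kcal/mol and toluene raises it by 1.4 kcal/mol. For each solvent the two continuum models, the conductor-like one and SMD, give barriers within 0.5 kcal/mol of each other. Charges are IAO charges. The labelled atoms are S1, C5, C6, C8 and C9, the sulfur and the carbons of the drawn ring; at them C9-S1 and C5-S1 break, C9-C8 and C6-C5 rise to double bonds, and C8-C6 drops to a single bond. The labelled atoms bear 0.65 e less charge, whatever its sign, at the transition state than at the reactant end of the path. In every 100 steps computed alike whose labelled atoms bear over 0.10 e less charge, signs aside, at the transition state, acetonitrile in the conductor-like model lowers the barrier in 31, raises it in 33 and leaves it about the same in 36: this step belongs to the 33 with the higher barrier; in SMD acetonitrile raises this step's barrier. B3LYP-D3(BJ)/def2-SVP puts this step's gas-phase barrier too low: on the same geometries ωB97M-V/def2-TZVP gives 34.0 kcal/mol.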